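What sits at the atoms that will react? `[CH:5]#[N+:1][S-:4]` is a chain of three atoms: C5 with one hydrogen, N1 with a formal positive charge, and S4 with a formal negative charge. `CN(C)C(=O)[CH:7]=[C:3](C)C` carries a double bond between C7 and C3. C7 bears one hydrogen and the dimethylcarbamoyl group, and C3 bears two methyl groups. What has to be known next is which end meets which, and two pairings are open. One is drawn as `[CH:5]#[N+:1][S-:4].CN(C)C(=O)[CH:7]=[C:3](C)C>>CN(C)C(=O)[C@@H:7]1[S:4][N:1]=[CH:5][C:3]1(C)C`. This is the dimethylcarbamoyl-bearing carbon at sulfur path: C5-C3 and S4-C7 form, C5-N1 drops to a double bond, and C3-C7 drops to a single bond. The other is drawn as `[CH:5]#[N+:1][S-:4].CN(C)C(=O)[CH:7]=[C:3](C)C>>CN(C)C(=O)[C@@H:7]1[CH:5]=[N:1][S:4][C:3]1(C)C`. This is the dimethylcarbamoyl-bearing carbon at carbon path: C5-C7 and S4-C3 form, C5-N1 drops to a double bond, and C7-C3 drops to a single bond. Either way the product holds a ring of five atoms.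

Can the structures alone tell the two pairings apart? The forecaster reasoned that the carbonyl group would pull electron density from the double bond and make C3 the electrophilic end. The forecaster thought that the sulfur end would be the nucleophilic one and should seek C3. The forecaster argued that C5 would then pair with C7, a carbon that could hold some negative character. The forecaster pictured a short C5-C3 bond jamming the carbon end into the two methyl groups, and it expected the long bond from sulfur to reach C3 in comfort. The forecaster expected that the dimethylcarbamoyl-bearing carbon at carbon path would have the lower barrier.

Unless something else is named, an energy here is an electronic energy at ωB97M-V/def2-TZVP on geometries from B3LYP-D3(BJ)/def2-SVP in the gas phase, and a barrier is counted from the separated molecules. On the two barriers, the blind forecast that the dimethylcarbamoyl-bearing carbon at carbon path would have the lower barrier does not hold: the barrier in electronic energy above the separated molecules at ωB97M-V/def2-TZVP//B3LYP-D3(BJ)/def2-SVP in the gas phase on the dimethylcarbamoyl-bearing carbon at carbon path, 10.4 kcal/mol, and that on the dimethylcarbamoyl-bearing carbon at sulfur path, 10.2 kcal/mol, are about the same.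

How far apart do the two paths stand? The barrier in electronic energy above the separated molecules at ωB97M-V/def2-TZVP//B3LYP-D3(BJ)/def2-SVP in the gas phase of the dimethylcarbamoyl-bearing carbon at sulfur path and that of the dimethylcarbamoyl-bearing carbon at carbon path lie 0.2 kcal/mol apart, which counts as about the same. Can one path be named on that evidence? The dimethylcarbamoyl-bearing carbon at sulfur path and the dimethylcarbamoyl-bearing carbon at carbon path lie too close to name a winner.

What, then, do the two transition states look like? The bond orders are of Wiberg's kind, in the IAO basis, at B3LYP-D3(BJ)/def2-SVP. For the pairing of S4 with C7, S4-C7 stands at 23% of its change in bond order at the transition state of the dimethylcarbamoyl-bearing carbon at sulfur path, and C5-C3 stands at 33% of its change in bond order. The other pairing has its own two figures: C5-C7 stands at 29% of its change in bond order at the transition state of the dimethylcarbamoyl-bearing carbon at carbon path, and S4-C3 stands at 27% of its change in bond order. At the transition state of the dimethylcarbamoyl-bearing carbon at carbon path, C5-C7 and S4-C3 are about equally far along.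

What of the mean over both new bonds? The mean share of their change in bond order that the two forming bonds have made at the transition state of the dimethylcarbamoyl-bearing carbon at carbon path, 28%, and that at the transition state of the dimethylcarbamoyl-bearing carbon at sulfur path, 28%, are about the same. Does the saddle point sit near the reactants or near the products? The transition state is early in both paths. How evenly is the change shared between the two new bonds? The synchronicity at the transition state of the dimethylcarbamoyl-bearing carbon at sulfur path, 0.82, is smaller than that at the transition state of the dimethylcarbamoyl-bearing carbon at carbon path, 0.96.

Does the product side set the paths apart? The reaction energy in electronic energy between the separate, relaxed molecules of the two sides at ωB97M-V/def2-TZVP//B3LYP-D3(BJ)/def2-SVP in the gas phase on the dimethylcarbamoyl-bearing carbon at carbon path, -49.6 kcal/mol, and that on the dimethylcarbamoyl-bearing carbon at sulfur path, -49.3 kcal/mol, are about the same. A sceptic also asks what the barriers look like with the method that made the geometries: the barrier in electronic energy above the separated molecules at B3LYP-D3(BJ)/def2-SVP in the gas phase on the dimethylcarbamoyl-bearing carbon at carbon path, 5.4 kcal/mol, and that on the dimethylcarbamoyl-bearing carbon at sulfur path, 4.6 kcal/mol, are about the same.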